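The bonds to be made and broken, named by their atom labels, are read from the reaction as drawn: `COC(=O)[N:1]=[N+:3]=[N-:6].FC(F)C[C:8]#[CH:9]>>COC(=O)[n:1]1[n:3][n:6][cH:9][c:8]1CC(F)F`. The step drawn here, read from left to right, is a 1,3-dipolar cycloaddition of an azide to an alkyne. The left side holds two molecules. The azide is a chain of three nitrogen atoms, N1, N3 and N6, in which N1 is bonded to the carbonyl carbon of a methoxycarbonyl group, N3 carries a formal positive charge and N6 a formal negative charge. The alkyne has its triple bond between C8 and C9: C9 is the terminal carbon and bears one hydrogen, and C8 bears a methylene group attached to a carbon with two fluorine atoms and one hydrogen. The right side holds one molecule, a five-membered ring of three nitrogen atoms and two carbon atoms, drawn with no formal charges. Two bonds are new: N1-C8 joins the substituted nitrogen to the internal alkyne carbon, and N6-C9 joins the terminal nitrogen to the terminal carbon. No bond breaks outright, and the ring holds no triple bond. In the ring, the methoxycarbonyl group stands on N1, the difluorinated chain on C8 and the hydrogen on C9. The geometries come from B3LYP-D3(BJ)/def2-SVP and stay the same at both levels; all energies are electronic energies in the gas phase; a reaction energy is the difference between the separate, relaxed molecules of the two sides. From B3LYP/def2-SVP to B3LYP-D3(BJ)/def2-SVP this step's reaction energy goes from -62.5 kcal/mol to -68.9 kcal/mol: the reaction energy shifts by -6.4 kcal/mol. Among the 427 steps counted for this class, the median shift is -6.7 kcal/mol and eight of ten fall between -8.2 kcal/mol and -5.3 kcal/mol; this step, one of those counted, lies inside that span. For a further step in this class, the class's rule gives that step's reaction energy at B3LYP-D3(BJ)/def2-SVP as the one at B3LYP/def2-SVP less 6.7 kcal/mol, give or take 1.5 kcal/mol, as far as that span reaches from the median; that margin is on the change of level alone. On this step: -62.5 kcal/mol less 6.7 kcal/mol gives -69.2 kcal/mol; the calculation at B3LYP-D3(BJ)/def2-SVP has -68.9 kcal/mol; the two values lie 0.3 kcal/mol apart, inside the margin.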